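In `C[c:8]1[n:6][n:7](-c2cccc(-c3ccco3)c2)[c:1](=O)[o:9]1>>C[C:8]#[N+:6][N-:7]c1cccc(-c2ccco2)c1.O=[C:1]=[O:9]`, the bonds that have to break are C8-O9 and N7-C1, and no pair of atoms that starts unbonded ends up bonded. The step drawn here, read from left to right, is a loss of carbon dioxide from a 1,3,4-oxadiazol-2(3H)-one to a nitrile imine. The reactant `C[c:8]1[n:6][n:7](-c2cccc(-c3ccco3)c2)[c:1](=O)[o:9]1` is built on a five-membered ring whose members run C1, N7, N6, C8, O9 and back to C1. C1 is the carbonyl carbon of that ring: it carries an exocyclic oxygen by a double bond and is flanked by N7 and O9. C8 lies between N6 and O9 and carries a methyl group. N7 carries the aryl group, a benzene ring that bears, in the meta position to N7, a furan ring attached through the carbon next to its oxygen. N6 carries no substituent. Neither the benzene ring nor the furan ring holds a labelled atom. C8-O9 and N7-C1 are both ring bonds, and with both gone the ring is divided into two pieces: C1 and O9 with the exocyclic oxygen on one side, and C8, N6 and N7 on the other. The first of these is carbon dioxide, `O=[C:1]=[O:9]`, in which C1-O9 rises to a double bond, so that C1 now bears two double bonds to oxygen. The second is the open chain `C[C:8]#[N+:6][N-:7]c1cccc(-c2ccco2)c1`, whose new feature is the triple bond C8-N6. C8 now bears the methyl group and that triple bond, N6 bears a formal positive charge, and N7 bears a formal negative charge and the aryl group. Geometries from B3LYP-D3(BJ)/def2-SVP; on them electronic energies in the gas phase, barriers from the reactant at its lowest located minimum. The barrier of this step: 59.1 kcal/mol at M06-2X/def2-TZVP; 59.7 kcal/mol at ωB97M-V/def2-TZVP; the move, +0.6 kcal/mol. For that change the class's median is +0.7 kcal/mol over 54 steps computed alike; eight of ten lie between +0.5 kcal/mol and +1.4 kcal/mol; this step lies inside that span. The barrier at M06-2X/def2-TZVP with the class's median added came within 0.7 kcal/mol of the barrier at ωB97M-V/def2-TZVP in eight of ten or more of these steps: allow for as much on a next step of the class. For this step the sum is 59.8 kcal/mol and the barrier at ωB97M-V/def2-TZVP 59.7 kcal/mol: 0.1 kcal/mol apart, within the allowance; with nothing added the two barriers lie 0.6 kcal/mol apart; this step is itself among the 54 steps counted.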